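Groups at the reacting atoms, straight off the drawing: `C[B:7](C)[O:9][C:3](c1ccncc1)=[CH2:4].[CH2:1]=[O:6]>>C[B:7](C)[O:6][CH2:1][CH2:4][C:3](c1ccncc1)=[O:9]`. As drawn, from left to right, this step is an aldol addition of a boron enolate to an aldehyde over a ring of six in which boron passes from the enolate's oxygen to the aldehyde's.

The enolate is `[CH2:4]=[C:3]([O:9][B:7](C)C)c1ccncc1`. C3 carries a pyridine ring, attached at the ring carbon across from the nitrogen, and C4 is a bare methylene end double-bonded to C3. O9 links C3 to B7, and B7 carries two methyl groups. The partner is formaldehyde, `[CH2:1]=[O:6]`: C1 has two hydrogens and a double bond to O6. Neither molecule carries a formal charge as drawn, and neither does the product.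

On the right stands one molecule, `C[B:7](C)[O:6][CH2:1][CH2:4][C:3](=[O:9])c1ccncc1`, a ketone with the pyridine ring on C3. Two bonds are new. C4-C1 forms and joins the formaldehyde carbon to the methylene end of the enolate. B7-O6 forms, and boron ends up on the oxygen that came in with formaldehyde. One bond is gone: O9-B7 breaks, and O9 is left on C3 as the ketone oxygen. In the drawing, C3-O9 rises to a double bond, C4-C3 drops to a single bond, and O6-C1 drops to a single bond. Both C4 and C1 are methylene carbons on the product side, in a chain that runs from the ketone carbon C3 through C4 and C1 to O6.

Each reaction energy is the difference between the separate, relaxed molecules of the two sides: what the product side has, less what the reactant side has; the class is one in which two molecules become one; the level is B3LYP-D3(BJ)/def2-SVP in the gas phase, for geometries and harmonic frequencies too. This step's reaction energy: -35.5 kcal/mol in electronic energy, -30.7 kcal/mol with zero-point energy; the correction is +4.8 kcal/mol. Every vibration keeps some energy even at absolute zero, its zero-point energy, and the correction is the change of that energy; two molecules end as one, so free motion has turned into further vibrations, and the product side holds more zero-point energy. Leaving the class aside and counting all 30,156 computed steps in which two molecules become one, none larger than 28 non-hydrogen atoms, the median of the corrections is +4.5 kcal/mol and four in five fall between +3.4 kcal/mol and +5.6 kcal/mol; so the rule by the count of molecules reads, for a step of no known class: its electronic reaction energy plus 4.5 kcal/mol, with 1.1 kcal/mol as the margin. That margin comes from the classes counted, most of them cycloadditions, and holds less often outside them. +4.2 kcal/mol is the median correction of 70 counted steps of this one class; four in five of them lie from +3.3 kcal/mol to +4.8 kcal/mol; the step told here stands at the upper end of that range. With the class known, add 4.2 kcal/mol to a further step's electronic reaction energy to get the one with zero-point energy, with a margin of 0.9 kcal/mol, and at least four in five of the counted corrections lie that near the median; the margins told here describe the correction's spread, not the reaction energy's accuracy. On this step the rule by the count of molecules gives -31.0 kcal/mol against -30.7 kcal/mol computed: 0.3 kcal/mol apart, inside the count's margin of 1.1 kcal/mol. The class's rule yields -35.5 kcal/mol plus 4.2 kcal/mol, that is -31.3 kcal/mol, and leaves 0.6 kcal/mol to the computed -30.7 kcal/mol: inside the class's margin of 0.9 kcal/mol; of the two the rule by the count of molecules lands nearer.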